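Question: for the addition of `N#C[C:6]#[N+:2][O-:7]` to `C[C:3](C)=[CH:4]Cl`, how high is the barrier at each of the levels applied to the same set of structures, and by how much does it differ from the value at the level of the geometries?

Answer. Begin with the bonds. C6-C4 forms, joining the carbon of the oxide that also carries the cyano group to the alkene carbon that carries chlorine. O7-C3 forms, joining the terminal oxygen to the alkene carbon that carries the two methyl groups. Inside the oxide, the triple bond C6-N2 drops to a double bond. In the alkene, C4-C3 drops to a single bond. The labelled reaction is `N#C[C:6]#[N+:2][O-:7].C[C:3](C)=[CH:4]Cl>>C[C:3]1(C)[O:7][N:2]=[C:6](C#N)[C@H:4]1Cl`, and the product `C[C:3]1(C)[O:7][N:2]=[C:6](C#N)[C@H:4]1Cl` holds a ring made of C3, O7, N2, C6 and C4. At the saddle point the reacting atoms form a ring of five atoms.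

The saddle point and the minima on both sides were optimised at B3LYP-D3(BJ)/def2-SVP in the gas phase; every other level enters as a single point on those structures. Three things are open. What barrier does each level give? What part does the dispersion term play in the value at the level of the geometries? How does the third level stand against that value?

As for the convention, energies are given in electronic energy at B3LYP-D3(BJ)/def2-SVP in the gas phase, unless something else is named, and a barrier is counted from the separated molecules.

Barriers come next, with the two levels that share a basis set taken ahead of the third. In the calculation, keeping the structures of the saddle point and of the minima on both sides as B3LYP-D3(BJ)/def2-SVP gave them, the barrier in electronic energy above the separated molecules in the gas phase is 10.6 kcal/mol at B3LYP-D3(BJ)/def2-SVP, 18.0 kcal/mol at B3LYP/def2-SVP and 17.7 kcal/mol at M06-2X/def2-TZVP.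

The reaction energies are a separate matter. For the level of the geometries the result is a reaction energy in electronic energy between the separate, relaxed molecules of the two sides at B3LYP-D3(BJ)/def2-SVP in the gas phase that comes to -42.4 kcal/mol. The same level stripped of its dispersion term has a reaction energy in electronic energy between the separate, relaxed molecules of the two sides at B3LYP/def2-SVP//B3LYP-D3(BJ)/def2-SVP in the gas phase that comes to -35.3 kcal/mol. The third level yields a reaction energy in electronic energy between the separate, relaxed molecules of the two sides at M06-2X/def2-TZVP//B3LYP-D3(BJ)/def2-SVP in the gas phase that comes to -47.5 kcal/mol.

Now the differences in the barrier, in the same order of levels. For the dispersion term, at B3LYP-D3(BJ)/def2-SVP, in electronic energy, the D3(BJ) dispersion term lowers the barrier, counted from the separated molecules, by 7.3 kcal/mol. For the third level, going from B3LYP-D3(BJ)/def2-SVP to M06-2X/def2-TZVP//B3LYP-D3(BJ)/def2-SVP, in electronic energy in the gas phase, raises the barrier, counted from the separated molecules, by 7.1 kcal/mol.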